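How do I work through the step `CC[C:5]#[N+:8][CH-:7][C:2](C)=[CH2:9]>>CC[C:5]1=[N:8][CH:7]=[C:2](C)[CH2:9]1`, from the drawing to the barrier?

Begin with the groups on the atoms that react. C5 carries an ethyl group and is triply bonded to N8, which bears the formal positive charge. C9 is a methylene end, doubly bonded to C2, and C2 carries a methyl group. C7, with one hydrogen and the formal negative charge, links N8 to C2. The step drawn here, read from left to right, is a 1,5-electrocyclisation of a C-vinyl nitrile ylide.

Now compare the two drawings. The new bond is C5-C9, the one bond that forms, and none breaks outright. The product `CC[C:5]1=[N:8][CH:7]=[C:2](C)[CH2:9]1` has a five-membered ring. In that drawing C5-N8 has gone from triple to double, C2-C9 drops to a single bond and C7-C2 rises to a double bond. Three questions are open. How far has C5-C9 come at the saddle point, how far have the other bonds moved by then, and how high does the path climb?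

By bond order is meant the Wiberg bond order in the IAO basis, by charge the IAO charge, at B3LYP-D3(BJ)/def2-SVP. The optimised saddle point has C5-C9 at 2.44 Å at the transition state, and the finished ring has C5-C9 at 1.52 Å at the product end of the path. The new bond shows a C5-C9 bond order of 0.32 at the transition state, and C5-C9 has covered 25% of the way to its product bond order. Around the chain, the same structure shows a C5-N8 bond order of 1.92, a C2-C9 bond order of 1.55 and a C7-C2 bond order of 1.31.

What charge do the two closing atoms carry? One has -0.03 e on C5 at the reactant end of the path and 0.05 e on C5 at the transition state. The other has -0.33 e on C9 at the reactant end of the path and -0.35 e on C9 at the transition state.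

Where does the saddle point lie between the two ends? The transition state is early, and along the path the bonds change in one stage.

How high is it, and where does the step end? Energies are given in free energy (harmonic, 1 M) at ωB97M-V/def2-TZVP//B3LYP-D3(BJ)/def2-SVP in the gas phase and a barrier is counted from the minimum at the reactant end of the path, unless something else is named. The climb comes out in the calculation as a 10.9 kcal/mol barrier above the minimum at the reactant end of the path, in free energy (harmonic, 1 M) at ωB97M-V/def2-TZVP//B3LYP-D3(BJ)/def2-SVP in the gas phase. The path closes with a -46.3 kcal/mol reaction energy between the minima at the two ends of the path, in free energy (harmonic, 1 M) at ωB97M-V/def2-TZVP//B3LYP-D3(BJ)/def2-SVP in the gas phase.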